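Which groups sit on the atoms that react? The step as drawn is `N#CC[N:6]=[N+:5]=[N-:8].Clc1ccc([C:1]#[CH:4])cc1>>N#CC[n:6]1[n:5][n:8][cH:4][c:1]1-c1ccc(Cl)cc1`. N6 carries the cyanomethyl group, N5 stands in the middle of the azide chain, and N8 is its unsubstituted end. On the alkyne, C1 carries the para-chlorophenyl ring and C4 bears a hydrogen. As drawn, from left to right, this step is a 1,3-dipolar cycloaddition of an azide to an alkyne. Two bonds form, N6-C1 and N8-C4. The drawn product has a ring of five atoms, with the cyanomethyl group and the aryl ring on neighbouring ring atoms.

What may one ask of these structures before any energy is known? From them the forecaster expected both substituents to shift the barrier slightly. It reasoned that neither group takes part directly. The two groups on neighbouring atoms should add a small cost to the barrier. For the overall energy, the forecaster reasoned that trading two pi bonds for two sigma bonds should release a great deal. It expected the loss of the azide's high-energy cumulene and the new ring to make the reaction strongly favourable, and it expected the neighbouring groups to trim that slightly.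

Before any number, what exactly is being counted? What follows is electronic energy at ωB97M-V/def2-TZVP on geometries from B3LYP-D3(BJ)/def2-SVP in the gas phase, with each barrier counted from the separated molecules, wherever nothing else is named. How high is the climb? The calculation arrives at a 17.7 kcal/mol barrier in electronic energy above the separated molecules at ωB97M-V/def2-TZVP//B3LYP-D3(BJ)/def2-SVP in the gas phase. The blind forecast of 24.5 kcal/mol for the barrier in electronic energy above the separated molecules at ωB97M-V/def2-TZVP//B3LYP-D3(BJ)/def2-SVP in the gas phase lies 6.8 kcal/mol over the calculated value.

What does that value leave out? It is a bare electronic energy. Zero-point energy is the vibrational energy that a molecule keeps even at absolute zero. With that term included, the saddle point stands at an 18.2 kcal/mol barrier in electronic energy with zero-point energy above the separated molecules at ωB97M-V/def2-TZVP//B3LYP-D3(BJ)/def2-SVP in the gas phase. What of enthalpy? Here the step shows an 18.0 kcal/mol barrier in enthalpy above the separated molecules at ωB97M-V/def2-TZVP//B3LYP-D3(BJ)/def2-SVP in the gas phase.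

And free energy? The harmonic treatment comes to a 29.8 kcal/mol barrier in free energy (harmonic, 1 atm) above the separated molecules at ωB97M-V/def2-TZVP//B3LYP-D3(BJ)/def2-SVP in the gas phase. The barrier, counted from the separated molecules, rises by 12.1 kcal/mol when free energy (harmonic, 1 atm) takes the place of electronic energy at B3LYP-D3(BJ)/def2-SVP in the gas phase. Does the handling of the low modes matter? That treatment yields a 31.3 kcal/mol barrier in free energy (low modes after Grimme, 1 atm) above the separated molecules at ωB97M-V/def2-TZVP//B3LYP-D3(BJ)/def2-SVP in the gas phase. The standard state still has to be asked about. The harmonic route then gives a 27.9 kcal/mol barrier in free energy (harmonic, 1 M) above the separated molecules at ωB97M-V/def2-TZVP//B3LYP-D3(BJ)/def2-SVP in the gas phase. The route through the low modes ends at a 29.4 kcal/mol barrier in free energy (low modes after Grimme, 1 M) above the separated molecules at ωB97M-V/def2-TZVP//B3LYP-D3(BJ)/def2-SVP in the gas phase.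

Where does the step lead? The step has a reaction energy that comes to -73.1 kcal/mol in electronic energy between the separate, relaxed molecules of the two sides at ωB97M-V/def2-TZVP//B3LYP-D3(BJ)/def2-SVP in the gas phase. The blind forecast of -55.0 kcal/mol for the reaction energy in electronic energy between the separate, relaxed molecules of the two sides at ωB97M-V/def2-TZVP//B3LYP-D3(BJ)/def2-SVP in the gas phase lies 18.1 kcal/mol over the calculated value. The path has a reaction energy that comes to -67.2 kcal/mol in electronic energy between the minima at the two ends of the path at ωB97M-V/def2-TZVP//B3LYP-D3(BJ)/def2-SVP in the gas phase. It also has a reaction energy that comes to -66.0 kcal/mol in electronic energy between the minima at the two ends of the path at B3LYP-D3(BJ)/def2-SVP in the gas phase.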